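A: Look at what sits on the reacting atoms in `C1CC1[C:9](=[CH2:4])[CH2:7][O:8][C:2]#[N:3]>>C1CC1[C:9]([CH2:4][N:3]=[C:2]=[O:8])=[CH2:7]`. C9 carries the cyclopropyl ring and stands between two methylene carbons, C4 and C7. C7 bears O8, and O8 bears the cyano group, with C2 triple-bonded to N3.

B: Which bonds does the drawing change?

A: N3-C4 forms and O8-C7 breaks. C7-C9 rises to a double bond, C9-C4 drops to a single bond, C2-O8 rises to a double bond, and C2-N3 drops from a triple to a double bond.

A: The step drawn here, read from left to right, is a [3,3]-sigmatropic rearrangement of an allylic cyanate or thiocyanate to an isocyanate or isothiocyanate.

B: What would one expect from the structures alone?

A: The forecaster reasoned that the cumulated isocyanate would be much more stable than the cyanate, and that such a downhill shift should have an early transition state.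

B: And the two bonds that form and break?

A: It expected a polarized transition state with a cationic allyl part and a negatively charged cyanate part. It reasoned that O8-C7 would therefore loosen ahead of N3-C4. It thought the cyclopropyl group on C9 should reinforce that lead by stabilizing the allyl-like positive charge, a premise that is probably mistaken, since C9 is the middle carbon and an allyl cation carries its charge mainly on the ends, here C4 and C7.

B: And the course of the path, and its height?

A: The forecaster concluded that no intermediate would form and that the path would pass one transition state in one stage. The forecaster guessed a figure for the barrier, and it thought the donating cyclopropyl group should trim that barrier slightly.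

B: Before we follow the path, what do the energies and bond orders refer to?

A: Energies are given in electronic energy at B3LYP-D3(BJ)/def2-SVP in the gas phase and a barrier is counted from the minimum at the reactant end of the path, unless something else is named. Bond orders are Wiberg bond orders in the IAO basis.

B: Begin with N3-C4 and O8-C7. Where do they stand near the start of the stretch?

A: Once 3% of the stretch of the path in which the bonds change lies behind, the electronic energy at B3LYP-D3(BJ)/def2-SVP in the gas phase has come to 7.9 kcal/mol above the minimum at the reactant end of the path; N3-C4 measures 2.76 Å (bond order 0.03), O8-C7 measures 1.57 Å (0.76).

B: Where does the transition state lie?

A: The transition state comes at 34% of the stretch of the path in which the bonds change. The blind forecast that the transition state would be early holds: early or late is judged here by the bond orders: on average the two forming and breaking bonds have come 39% of their way at the transition state (early under 40%, late over 60%), which makes it early; the place on the way, in per cent of the stretch, is a second measure.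

B: How high is it?

A: The calculation gives a 20.5 kcal/mol barrier at ωB97M-V/def2-TZVP//B3LYP-D3(BJ)/def2-SVP in the gas phase, in electronic energy, above the minimum at the reactant end of the path, and the path's own figure is a 16.3 kcal/mol barrier at B3LYP-D3(BJ)/def2-SVP in the gas phase, in electronic energy, above the minimum at the reactant end of the path. The blind forecast of 21.0 kcal/mol for the barrier in electronic energy above the minimum at the reactant end of the path at B3LYP-D3(BJ)/def2-SVP in the gas phase lies 4.7 kcal/mol over the calculated value.

B: Do N3-C4 and O8-C7 change together or one after the other?

A: The blind forecast that O8-C7 would change before N3-C4 along the path holds: along the path N3-C4 lags behind O8-C7. In the calculation, O8-C7 is half changed at 28% of the stretch of the path in which the bonds change, and N3-C4 is half changed at 62% of that stretch.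

B: How many stages does the path have?

A: The blind forecast that the path would run in one stage holds: the path runs in one stage.

B: Look once more at N3-C4 and O8-C7. Where do they stand in the last part of the stretch?

A: Once 76% of the stretch of the path in which the bonds change lies behind, the electronic energy at B3LYP-D3(BJ)/def2-SVP in the gas phase has come to 0.2 kcal/mol below the minimum at the reactant end of the path; N3-C4 measures 1.83 Å (bond order 0.66), O8-C7 measures 2.49 Å (0.05). The point at 76% of that stretch is not the path's end: its energy stands 29.5 kcal/mol above the minimum at the product end of the path. The step has a reaction energy of -29.7 kcal/mol at B3LYP-D3(BJ)/def2-SVP in the gas phase, in electronic energy, between the minima at the two ends of the path.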